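Which groups sit on the reacting atoms, and which stand next to them? You can read them off the reaction as drawn: `FC(F)(F)[C:7](=[NH:8])[O:9][CH2:4]/[CH:6]=[CH:3]/c1ccc(Cl)cc1>>FC(F)(F)[C:7]([NH:8][C@H:3](c1ccc(Cl)cc1)[CH:6]=[CH2:4])=[O:9]`. As drawn, from left to right, this step is a [3,3]-sigmatropic rearrangement of an allylic imidate to an amide (the Overman type). Start at C7, which you see carrying a trifluoromethyl group, a double bond to N8 and a single bond to O9. What does N8 bear? One hydrogen, and no other substituent. O9 is bonded to C4, a methylene carbon, and C4 is joined to C6. C6 and C3 share the double bond of the reactant, drawn trans, with one hydrogen on each. What stands on C3? A phenyl ring with chlorine in the para position.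

Now the bonds. N8-C3 forms, and this new bond joins the nitrogen to the carbon that bears the aryl ring. O9-C4 breaks. C7-O9 rises to a double bond, the carbonyl of the product, and N8-C7 drops to a single bond. Along the carbon chain, C4-C6 rises to a double bond and C6-C3 drops to a single bond.

What do you hold in the product? A trifluoroacetamide, with N8 bonded to one hydrogen, to C7 and to C3. C3 has four different partners, namely hydrogen, the aryl ring, N8 and C6, and it is drawn as a stereocentre of one configuration. C4 is a terminal methylene carbon, doubly bonded to C6.

One level serves throughout, B3LYP-D3(BJ)/def2-SVP, and the energies are electronic; a solvent model enters by single points alone, on the geometries optimised in the gas phase; each barrier stands above the reactant at its lowest located minimum. From the gas phase to a conductor-like polarizable continuum model of acetonitrile this step's barrier goes from 28.9 kcal/mol to 26.7 kcal/mol; the shift with the change of medium is -2.2 kcal/mol. Among the steps counted for the class, 395 in all, the shift of the barrier has -1.9 kcal/mol as its median and -3.3 kcal/mol to -0.4 kcal/mol as the span of eight in ten; this step is one of the counted; it lies within that span. For a further step that belongs to this class, its barrier in the gas phase less 1.9 kcal/mol stands for the one in the conductor-like model of acetonitrile, in most cases within 1.5 kcal/mol (so far does the span reach from its median); no error of a continuum model is in that margin, only the spread of the shift; with 1.5 kcal/mol of margin on 1.9 kcal/mol, eight cases of ten share the sign of the shift, while its size runs from -3.3 kcal/mol to -0.4 kcal/mol. With this step's own numbers the rule reads 28.9 kcal/mol less 1.9 kcal/mol, or 27.0 kcal/mol; in the conductor-like model of acetonitrile the calculation finds 26.7 kcal/mol; the two lie 0.3 kcal/mol apart, inside the margin; the barrier in the gas phase, left as it is, lies 2.2 kcal/mol from the value computed in the conductor-like model of acetonitrile.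

How often such an estimate holds was counted on some computed cases of the class; for further cases it may hold less often.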